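`C/[C:6]([CH3:4])=[C:9](\c1cc(F)cc(F)c1)[CH:7]=[O:1]`

Note to self: start with what hangs on the reacting atoms. C4 is a methyl carbon on C6, and H4 is one of its three hydrogens; C6 carries a second methyl group as well and is double-bonded to C9. C9 bears a phenyl ring with two fluorine atoms, each meta to C9, and also C7, the aldehyde carbon, which has one hydrogen and is double-bonded to O1. The step as drawn: `C/[C:6]([CH3:4])=[C:9](\c1cc(F)cc(F)c1)[CH:7]=[O:1]>>C[C:6](=[CH2:4])/[C:9](c1cc(F)cc(F)c1)=[CH:7]\[OH:1]`.

As drawn, from left to right, this step is a [1,5] sigmatropic shift of hydrogen from a methyl group, cis to the carbonyl group, to the oxygen of an enone or enal, giving a dienol.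

On the left stands the enal `C[C:6]([CH3:4])=[C:9]([CH:7]=[O:1])c1cc(F)cc(F)c1`. On the right stands the dienol `[CH2:4]=[C:6](C)/[C:9](=[CH:7]\[OH:1])c1cc(F)cc(F)c1`, with a methylene end at C4 and a hydroxyl group on C7. H4 passes from C4 to O1: H4-O1 is the new bond, and H4-C4 breaks. C4-C6 rises to a double bond and C9-C7 rises to a double bond, while C6-C9 drops to a single bond and C7-O1 drops to a single bond. The product is drawn with O1 cis to C6 across C9-C7.

The energies are electronic, in the gas phase; the two levels differ in how the energy is computed, not in the structures: the geometries are those of B3LYP-D3(BJ)/def2-SVP; each reaction energy is taken between the reactant and the product, each at its lowest located minimum. The reaction energy of this step is 4.5 kcal/mol at M06-2X/def2-TZVP, 6.4 kcal/mol at ωB97M-V/def2-TZVP; the shift is +1.9 kcal/mol. In this class, with 153 steps counted, the shift has its median at +1.8 kcal/mol; +1.5 kcal/mol to +2.0 kcal/mol holds eight of ten; among those counted, this step lies inside that span. For a further step of this class, add 1.8 kcal/mol to its reaction energy at M06-2X/def2-TZVP to estimate the one at ωB97M-V/def2-TZVP, usually to within 0.3 kcal/mol, as far as that span reaches from the median; such a margin covers the move from one level to the other and says nothing of the error left at the second. Applied to this step, the rule turns 4.5 kcal/mol into 6.3 kcal/mol (plus 1.8 kcal/mol); the value computed at ωB97M-V/def2-TZVP is 6.4 kcal/mol, a gap of 0.1 kcal/mol, inside the margin.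

How often such an estimate holds was counted on some computed cases of the class; for further cases it may hold less often.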